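I look at the drawing of `O=[C:6]1[CH2:3][CH2:4][N:1]1C(F)F` first. The drawn ring has four members. N1 carries a difluoromethyl group. C6 carries the carbonyl oxygen. C3 and C4 are plain methylene ends. C3-C6 breaks and C4-N1 breaks. These two bonds lie across the ring from each other.

As drawn, from left to right, this step is a [2+2] cycloreversion of a beta-lactam to an alkene and an isocyanate.

What should it cost? The forecaster reasoned that two sigma bonds were being traded for two pi bonds. It argued that opening the small ring would keep the barrier beneath the cost of cleaving an isolated carbon-carbon bond. The forecaster thought the difluoromethyl group would pull electron density from nitrogen. That pull should lower the barrier modestly against a simple alkyl group. For the reaction energy, the forecaster reasoned that what the opened ring gives back would be offset by turning strong sigma bonds into pi bonds. It judged that the stability of the isocyanate would pull the value toward the low end, with the products still above the reactant.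

Now I commit to a convention. Energies are given in electronic energy at ωB97M-V/def2-TZVP//B3LYP-D3(BJ)/def2-SVP in the gas phase, unless something else is named, and a barrier is counted from the reactant at its lowest located minimum.

I start with the bare electronic energy. The calculation finds a 58.0 kcal/mol barrier in electronic energy above the reactant at its lowest located minimum at ωB97M-V/def2-TZVP//B3LYP-D3(BJ)/def2-SVP in the gas phase. The blind forecast of 57.0 kcal/mol for the barrier in electronic energy above the reactant at its lowest located minimum at ωB97M-V/def2-TZVP//B3LYP-D3(BJ)/def2-SVP in the gas phase lies 1.0 kcal/mol under the calculated value and counts as a hit.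

I take the kinds of energy one at a time. The first stop is a 54.8 kcal/mol barrier in electronic energy with zero-point energy above the reactant at its lowest located minimum at ωB97M-V/def2-TZVP//B3LYP-D3(BJ)/def2-SVP in the gas phase. Enthalpy is next, with a 55.2 kcal/mol barrier in enthalpy above the reactant at its lowest located minimum at ωB97M-V/def2-TZVP//B3LYP-D3(BJ)/def2-SVP in the gas phase. Then I move to free energy, where the harmonic treatment gives a 53.9 kcal/mol barrier in free energy (harmonic, 1 atm) above the reactant at its lowest located minimum at ωB97M-V/def2-TZVP//B3LYP-D3(BJ)/def2-SVP in the gas phase. Treating the low modes after Grimme gives a 54.1 kcal/mol barrier in free energy (low modes after Grimme, 1 atm) above the reactant at its lowest located minimum at ωB97M-V/def2-TZVP//B3LYP-D3(BJ)/def2-SVP in the gas phase.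

One choice remains. The standard state is the reference concentration of each dissolved species to which a free energy refers. On the molar standard state, the harmonic treatment gives a 53.9 kcal/mol barrier in free energy (harmonic, 1 M) above the reactant at its lowest located minimum at ωB97M-V/def2-TZVP//B3LYP-D3(BJ)/def2-SVP in the gas phase, and the Grimme treatment gives a 54.1 kcal/mol barrier in free energy (low modes after Grimme, 1 M) above the reactant at its lowest located minimum at ωB97M-V/def2-TZVP//B3LYP-D3(BJ)/def2-SVP in the gas phase.

Now the starting point of the count. I go back to the bare electronic energy and take the end of the path itself as the zero. There the calculation shows a 58.0 kcal/mol barrier in electronic energy above the minimum at the reactant end of the path at ωB97M-V/def2-TZVP//B3LYP-D3(BJ)/def2-SVP in the gas phase.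

That settles the barrier, so I turn to the two products, `O=C=NC(F)F` and `C=C`. Their balance against the reactant comes to a 19.8 kcal/mol reaction energy in electronic energy between the separate, relaxed molecules of the two sides at ωB97M-V/def2-TZVP//B3LYP-D3(BJ)/def2-SVP in the gas phase. The blind forecast of 12.0 kcal/mol for the reaction energy in electronic energy between the separate, relaxed molecules of the two sides at ωB97M-V/def2-TZVP//B3LYP-D3(BJ)/def2-SVP in the gas phase lies 7.8 kcal/mol under the calculated value.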